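`C/[CH:3]=[CH:5]\[CH2:1][O:6]/[CH:2]=[CH:8]/c1cccc(C#N)c1`

Exam question: what barrier does each of six levels of theory give for this step, and what is the shift of each against the level at which the geometry was optimised?

The ring of atoms in which the bonds change is C3, C5, C1, O6, C2 and C8, six atoms at the saddle point, lying as a boat, in the reaction `C/[CH:3]=[CH:5]\[CH2:1][O:6]/[CH:2]=[CH:8]/c1cccc(C#N)c1>>C[C@H:3]([CH:5]=[CH2:1])[C@H:8](c1cccc(C#N)c1)[CH:2]=[O:6]`. As drawn, from left to right, this step is a Claisen-type [3,3]-sigmatropic rearrangement of an allyl vinyl or allyl aryl ether, sulfide or amine.

The reactant is an open chain that runs from C3 through C5, C1, O6 and C2 to C8. C3 carries a methyl group and is doubly bonded to C5. C1 is a methylene group bonded to O6. C2 is doubly bonded to C8, and C8 carries the aryl ring with the cyano group. Reading the two sides of the arrow, C8-C3 forms and O6-C1 breaks. C2-O6 rises to a double bond, and so does C1-C5. C8-C2 drops to a single bond, and so does C5-C3. The product has an aldehyde group on C8 and a vinyl group on C3.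

The saddle point and the minima on both sides were optimised at B3LYP-D3(BJ)/def2-SVP in gas phase, and every other level is a single point on those geometries. How high is the barrier at the geometry's own level? What does each single point give? How large is each shift?

Unless something else is named, an energy here is an electronic energy at B3LYP-D3(BJ)/def2-SVP in the gas phase and a barrier is counted from the reactant at its lowest located minimum. The geometry's own level gives a 29.7 kcal/mol barrier at B3LYP-D3(BJ)/def2-SVP in the gas phase, in electronic energy, above the reactant at its lowest located minimum. The same functional on a second basis set gives a 28.5 kcal/mol barrier at B3LYP-D3(BJ)/6-31G(d)//B3LYP-D3(BJ)/def2-SVP in the gas phase, in electronic energy, above the reactant at its lowest located minimum. Turning to the other functionals, the calculation yields a 32.2 kcal/mol barrier at PBE0-D3(BJ)/def2-TZVP//B3LYP-D3(BJ)/def2-SVP in the gas phase, in electronic energy, above the reactant at its lowest located minimum. Next comes a 36.3 kcal/mol barrier at M06-2X/6-311+G(d,p)//B3LYP-D3(BJ)/def2-SVP in the gas phase, in electronic energy, above the reactant at its lowest located minimum. The single point after that gives a 36.0 kcal/mol barrier at ωB97X-D/def2-TZVP//B3LYP-D3(BJ)/def2-SVP in the gas phase, in electronic energy, above the reactant at its lowest located minimum. The sixth level gives a 36.2 kcal/mol barrier at ωB97M-V/def2-TZVP//B3LYP-D3(BJ)/def2-SVP in the gas phase, in electronic energy, above the reactant at its lowest located minimum.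

Now the product end of the path, in the same order of levels. The geometry's own level gives a -9.8 kcal/mol reaction energy at B3LYP-D3(BJ)/def2-SVP in the gas phase, in electronic energy, between the reactant and the product, each at its lowest located minimum. The second basis set gives a -10.5 kcal/mol reaction energy at B3LYP-D3(BJ)/6-31G(d)//B3LYP-D3(BJ)/def2-SVP in the gas phase, in electronic energy, between the reactant and the product, each at its lowest located minimum. The next single point yields a -10.4 kcal/mol reaction energy at PBE0-D3(BJ)/def2-TZVP//B3LYP-D3(BJ)/def2-SVP in the gas phase, in electronic energy, between the reactant and the product, each at its lowest located minimum. Then comes a -12.0 kcal/mol reaction energy at M06-2X/6-311+G(d,p)//B3LYP-D3(BJ)/def2-SVP in the gas phase, in electronic energy, between the reactant and the product, each at its lowest located minimum. The one after it gives a -12.3 kcal/mol reaction energy at ωB97X-D/def2-TZVP//B3LYP-D3(BJ)/def2-SVP in the gas phase, in electronic energy, between the reactant and the product, each at its lowest located minimum. The sixth level gives a -13.3 kcal/mol reaction energy at ωB97M-V/def2-TZVP//B3LYP-D3(BJ)/def2-SVP in the gas phase, in electronic energy, between the reactant and the product, each at its lowest located minimum.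

That leaves the shifts of the barrier, again level by level. For the second basis set, in electronic energy in the gas phase, the change from B3LYP-D3(BJ)/def2-SVP to B3LYP-D3(BJ)/6-31G(d)//B3LYP-D3(BJ)/def2-SVP lowers the barrier, counted from the reactant at its lowest located minimum, by 1.2 kcal/mol. Among the other functionals, in electronic energy in the gas phase, the change from B3LYP-D3(BJ)/def2-SVP to PBE0-D3(BJ)/def2-TZVP//B3LYP-D3(BJ)/def2-SVP raises the barrier, counted from the reactant at its lowest located minimum, by 2.5 kcal/mol. Then, in electronic energy in the gas phase, the change from B3LYP-D3(BJ)/def2-SVP to M06-2X/6-311+G(d,p)//B3LYP-D3(BJ)/def2-SVP raises the barrier, counted from the reactant at its lowest located minimum, by 6.6 kcal/mol. For the next single point, in electronic energy in the gas phase, the change from B3LYP-D3(BJ)/def2-SVP to ωB97X-D/def2-TZVP//B3LYP-D3(BJ)/def2-SVP raises the barrier, counted from the reactant at its lowest located minimum, by 6.3 kcal/mol. For the sixth level, in electronic energy in the gas phase, the change from B3LYP-D3(BJ)/def2-SVP to ωB97M-V/def2-TZVP//B3LYP-D3(BJ)/def2-SVP raises the barrier, counted from the reactant at its lowest located minimum, by 6.5 kcal/mol.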